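`N#CC[N:3]=[N+:2]=[N-:1].C[C:5](C#N)=[CH2:6]>>C[C@:5]1(C#N)[N:1]=[N:2][N:3](CC#N)[CH2:6]1`

`N#CC[N:3]=[N+:2]=[N-:1].C[C:5](C)=[CH2:6]>>C[C:5]1(C)[N:1]=[N:2][N:3](CC#N)[CH2:6]1`

The pair shown is made of two reactions of a single class: from left to right as drawn, a 1,3-dipolar cycloaddition of an azide to an alkene each time.

One change separates the two drawings: the cyano member has a cyano group on C5 where the methyl member has a methyl group. Left-hand side, both members: two separate molecules. One is the azide, the same in each, a chain of N3, N2 and N1 with a cyanomethyl group on N3. N3-N2 and N2-N1 are drawn as double bonds, with a formal plus on N2 and a formal minus on N1. The other molecule is the alkene, with C5 doubly bonded to the methylene end C6. In the cyano member, C5 carries a methyl group and the cyano group; in the methyl member, it carries two methyl groups. Right-hand side, both members: one molecule, a five-membered ring of N1, N2, N3, C6 and C5, with no formal charges. Two bonds form, N3-C6 and N1-C5. No bond breaks outright, but N3-N2 drops to a single bond, and C6-C5 drops to a single bond. The changed group sits directly on C5, an atom whose bonds change. On the left, C5 is an alkene carbon; on the right, it is a ring carbon bonded to N1 and C6.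

The level B3LYP-D3(BJ)/def2-SVP and the gas phase are common to the four reaction energies; lower means further towards the negative; at 1.0 kcal/mol or less apart, two reaction energies are too close to call; for both members the reaction energy is taken between the separate, relaxed molecules of the two sides, right-hand side less left-hand side; the structures of reactants and products were optimised once, at B3LYP-D3(BJ)/def2-SVP, and their harmonic frequencies come from that level too; free energy is meant at 298.15 K, with each molecule as an ideal gas at 1 atm; where two molecules become one, the free motion of two is traded for vibration in one, and the entropy so lost puts the reaction energy in free energy above the electronic one.

The cyano member's reaction energy in electronic energy amounts to -24.9 kcal/mol, the methyl member's to -31.8 kcal/mol; the two differ by 6.9 kcal/mol, with the methyl member the lower.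

In free energy the cyano member shows a reaction energy of -7.6 kcal/mol, the methyl member one of -14.2 kcal/mol; the two differ by 6.6 kcal/mol, with the methyl member the lower.

Run the methyl member's reaction forwards and the cyano member's backwards, on paper: the energy of that exchange is the methyl member's reaction energy less the cyano member's.

On going from electronic energy to free energy the reaction energy of the cyano member shifts by +17.3 kcal/mol, the one of the methyl member by +17.6 kcal/mol; with its sign, the difference is -6.9 kcal/mol before and -6.6 kcal/mol after the change, 0.3 kcal/mol apart.

The count for this class covers 490 pairs built from 505 reactions: a pair's difference changes by a median of 0.4 kcal/mol, against 17.6 kcal/mol for a reaction energy alone, both as sizes; in eight pairs out of ten the change is 0.7 kcal/mol or less; ranking is possible in electronic energy for 350 pairs: in free energy the ranking comes out the same in 320, opposite in 1, too close to call in 29; that count includes this pair.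

For a pair of the class that was not counted, estimate the difference in free energy by the one in electronic energy; eight times out of ten the two lie within 0.7 kcal/mol; the lower member stays the lower in 320 of 350 pairs that can be ranked; for a single reaction energy the median shift is 17.6 kcal/mol, two times the difference's 0.4 kcal/mol or more; what is measured is the change of the kind of energy, not the error of the harmonic treatment.

In this pair the difference changes by 0.3 kcal/mol, within the rule's 0.7 kcal/mol; and the methyl member keeps the lower reaction energy from electronic energy to free energy.

How often such an estimate holds was counted on some computed cases of the class; for further cases it may hold less often.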